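I start with what is drawn. One reactant is `C/[N+:2]([CH2-:9])=[CH:1]\C`. C1 carries a methyl group and a hydrogen. N2 carries a methyl group and the formal positive charge. C9 is a bare methylene end with the formal negative charge. That gives me three reacting atoms in a row: C1, N2, C9.

The other reactant is `CC(=O)OC[C:6]#[C:4]C`. C4 carries a methyl group. C6 carries the acetoxymethyl group, a methylene joined through oxygen to the ester group. The reacting atoms here are the two carbons of the triple bond.

Three atoms plus two atoms make a ring of five. Each end of the three-atom unit has to find one alkyne carbon. There are two ways to do that, and I write both out.

Path 2 is `C/[N+:2]([CH2-:9])=[CH:1]\C.CC(=O)OC[C:6]#[C:4]C>>CC(=O)OC[C:6]1=[C:4](C)[CH2:9][N:2](C)[C@@H:1]1C`. Here C1-C6 forms and C9-C4 forms. The product is `CC(=O)OC[C:6]1=[C:4](C)[CH2:9][N:2](C)[C@@H:1]1C`. The methyl-bearing C1 sits beside the carbon with the acetoxymethyl group, and the bare C9 sits beside the carbon with the methyl group.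

Path 1 is `C/[N+:2]([CH2-:9])=[CH:1]\C.CC(=O)OC[C:6]#[C:4]C>>CC(=O)OC[C:6]1=[C:4](C)[C@H:1](C)[N:2](C)[CH2:9]1`. Here C1-C4 forms and C9-C6 forms. The product is `CC(=O)OC[C:6]1=[C:4](C)[C@H:1](C)[N:2](C)[CH2:9]1`. Now the two methyl-bearing carbons are neighbours, and the bare C9 is joined to the carbon with the acetoxymethyl group.

On either path, C1-N2 drops to a single bond and the triple bond between C4 and C6 drops to a double bond. The fork is clear. The bonds differ only in who pairs with whom.

Before any number, I set down what a blind forecaster reasoned from these drawings. The forecaster reasoned that the alkyne would be only a weak acceptor. The forecaster thought that the acetoxymethyl group would pull inductively and leave C6 slightly poorer in electrons. It reasoned that this should mildly favour union of C6 with the unsubstituted end C9. The forecaster argued that the methyl group on C1 would slightly damp that end as a nucleophile. The forecaster reasoned that path 1 would set the largest alkyne substituent beside the smallest end of the other reactant. It thought that path 2 would push the C1 methyl group against the acetoxymethyl group at C1-C6. The forecaster expected that path 1 would have the lower barrier.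

Unless the sentence names something else, read every energy as electronic energy at ωB97M-V/def2-TZVP on geometries from B3LYP-D3(BJ)/def2-SVP in the gas phase and every barrier as measured from the separated molecules.

On the two barriers: the blind forecast that path 1 would have the lower barrier does not hold: the barrier in electronic energy above the separated molecules at ωB97M-V/def2-TZVP//B3LYP-D3(BJ)/def2-SVP in the gas phase on path 1, -2.9 kcal/mol, and that on path 2, -2.7 kcal/mol, are about the same.

Now I go to the geometry, one path at a time. Bond orders are Wiberg bond orders in the IAO basis, at B3LYP-D3(BJ)/def2-SVP.

I take path 2. In the optimised structure, C1-C6 at the transition state of path 2, 2.63 Å, is longer than C9-C4, 2.52 Å. On average the two forming bonds stand at 17% of their change in bond order at the transition state of path 2. Reading the two new bonds by their bond orders, C9-C4 and C1-C6 are about equally far along at the transition state of path 2.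

Now path 1, with the same questions. In its optimised structure, C1-C4 at the transition state of path 1, 2.59 Å, is longer than C9-C6, 2.55 Å. On average the two forming bonds stand at 16% of their change in bond order at the transition state of path 1. By the same reading, C1-C4 and C9-C6 are about equally far along at the transition state of path 1.

Next I put the two barriers side by side. The barrier in electronic energy above the separated molecules at ωB97M-V/def2-TZVP//B3LYP-D3(BJ)/def2-SVP in the gas phase of path 2 and that of path 1 lie 0.2 kcal/mol apart, which counts as about the same. Path 1 and path 2 lie too close to name a winner.

Where on the path do the two saddle points stand? The transition state is early in both paths. How evenly do the two new bonds share the work? The synchronicity at the transition state of path 2, 0.92, is smaller than that at the transition state of path 1, 1.00.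

Then the products. They hold the same atoms and the same ring size, and differ in where the groups sit. The reaction energy in electronic energy between the separate, relaxed molecules of the two sides at ωB97M-V/def2-TZVP//B3LYP-D3(BJ)/def2-SVP in the gas phase on path 1, -93.3 kcal/mol, and that on path 2, -93.2 kcal/mol, are about the same.

One more look at the two barriers: the barrier in electronic energy above the separated molecules at B3LYP-D3(BJ)/def2-SVP in the gas phase on path 1, -5.1 kcal/mol, and that on path 2, -5.8 kcal/mol, are about the same.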